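Which bonds have to be made and which broken in `COC(=O)[c:8]1c(=O)o[cH:7][cH:9][cH:4]1.CS[CH:3]=[CH2:6]>>COC(=O)[C@:8]12C(=O)O[C@H:7]([CH:9]=[CH:4]1)[C@@H:3](SC)[CH2:6]2`? As drawn, from left to right, this step is a Diels-Alder reaction of a 2-pyrone with an alkene. You have two bonds to make, C8-C6 and C7-C3, and the drawing shows none to break. What does each molecule bring? The pyrone is a six-membered ring of five carbons and one oxygen. Read it round from C8: C8 carries the methyl ester group and is bonded to the ring carbonyl carbon, that carbon to the ring oxygen, the oxygen to C7, then come C9 and C4, and C4 closes the ring at C8. Each of C7, C9 and C4 bears one hydrogen. Draw the ring with localised bonds, and C8-C4 and C9-C7 are its two carbon-carbon double bonds. The alkene is methyl vinyl sulfide: C3 bears the methylthio group and one hydrogen, and C6 is a methylene end, with C6-C3 as the double bond. What else changes? C8-C4 drops to a single bond, C9-C7 drops to a single bond, C6-C3 drops to a single bond, and C4-C9 rises to a double bond. What is new in the product? A six-membered carbon ring runs through C8, C4, C9, C7, C3 and C6, and C8 and C7 are now bridgeheads joined by three bridges of two atoms each. Barriers from the separated molecules, in electronic energy, in the gas phase, on geometries optimised at B3LYP-D3(BJ)/def2-SVP. This step's barrier reads 28.8 kcal/mol at B3LYP/def2-SVP and 16.6 kcal/mol at B3LYP-D3(BJ)/def2-SVP, a move by -12.2 kcal/mol. Among the 180 steps of its class computed alike the median move is -12.4 kcal/mol; between -13.5 kcal/mol and -11.0 kcal/mol lie eight of ten: this step lies inside that span. What carries over to a next step computed alike is the barrier at B3LYP/def2-SVP plus the class's median, with an allowance of 1.4 kcal/mol, as an estimate of the barrier at B3LYP-D3(BJ)/def2-SVP: in the class itself that held for eight of ten or more of the steps. For this step the sum of 28.8 kcal/mol and the median is 16.4 kcal/mol; the barrier at B3LYP-D3(BJ)/def2-SVP is 16.6 kcal/mol, 0.2 kcal/mol away, within the allowance; without the median the distance is 12.2 kcal/mol. This step is one of the 180 steps counted.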